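`COC(OC)/[CH:6]=[CH:1]/[CH2:9][Si:7](F)(F)F`

A: We stand at the reactant end of the path, with silicon on the methylene carbon C9. The step as drawn is `COC(OC)/[CH:6]=[CH:1]/[CH2:9][Si:7](F)(F)F>>COC(OC)[C@H:6]([CH:1]=[CH2:9])[Si:7](F)(F)F`.

B: Walk me along the chain on the left.

A: Si7 bears three fluorines and is bonded to C9. C9 is bonded to C1, C1 is double-bonded to C6, and C6 carries the carbon with the two methoxy groups.

B: And on the right?

A: Si7, with its three fluorines, stands on C6, which keeps the carbon with the two methoxy groups. C1 and C9 are the two carbons of a vinyl group, with C9 as a methylene end.

B: So which bonds must change?

A: Si7-C6 forms and Si7-C9 breaks. C1-C6 drops to a single bond, and C9-C1 rises to a double bond. The fluorines and the methoxy groups keep their bonds as drawn.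

A: The step drawn here, read from left to right, is a 1,3-silyl shift of an allylsilane.

B: C1 stands between the two carbons that trade the silicon. C6 also turns into a stereocentre: on the right it bears silicon, hydrogen, the vinyl group and the carbon with the methoxy groups.

A: Yes. Two conventions for the path. Read every energy as electronic energy at B3LYP-D3(BJ)/def2-SVP in the gas phase unless the sentence names something else, and every barrier as measured from the minimum at the reactant end of the path. Also, bond orders are Wiberg bond orders in the IAO basis.

B: Look at Si7. Where do Si7-C6 and Si7-C9 stand on the climb?

A: 25% of the way along the stretch of the path in which the bonds change the electronic energy at B3LYP-D3(BJ)/def2-SVP in the gas phase lies 33.5 kcal/mol above the minimum at the reactant end of the path; Si7-C6 measures 2.51 Å (bond order 0.12), Si7-C9 measures 1.91 Å (0.70).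

B: Now the top of the climb. Where does the transition state lie?

A: The transition state is reached at 55% of the stretch of the path in which the bonds change.

B: What do Si7-C6 and Si7-C9 measure there?

A: 55% of the way along the stretch of the path in which the bonds change the electronic energy at B3LYP-D3(BJ)/def2-SVP in the gas phase lies 43.9 kcal/mol above the minimum at the reactant end of the path; Si7-C6 measures 2.18 Å (bond order 0.34), Si7-C9 measures 2.15 Å (0.37).

B: How high is the barrier?

A: The calculation gives a barrier above the minimum at the reactant end of the path, in electronic energy at B3LYP-D3(BJ)/def2-SVP in the gas phase that comes to 43.9 kcal/mol, and beside it stands a barrier above the minimum at the reactant end of the path, in electronic energy at ωB97M-V/def2-TZVP//B3LYP-D3(BJ)/def2-SVP in the gas phase that comes to 45.0 kcal/mol.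

B: How far along in bond order is the transition state?

A: At the transition state the two forming and breaking bonds stand, on average, at 49% of their change in bond order; under 40% counts as early and over 60% as late, so it is central; the per cent of the stretch measures something else, the place on the way. The path has a single stage.

B: Stay with Si7. What do Si7-C6 and Si7-C9 show on the far side of the transition state?

A: 99% of the way along the stretch of the path in which the bonds change the electronic energy at B3LYP-D3(BJ)/def2-SVP in the gas phase lies 21.6 kcal/mol above the minimum at the reactant end of the path; Si7-C6 measures 1.88 Å (bond order 0.76), Si7-C9 measures 2.69 Å (0.08). The point at 99% of that stretch is not the path's end: its energy stands 20.2 kcal/mol above the minimum at the product end of the path. The step has a 1.4 kcal/mol reaction energy between the minima at the two ends of the path, in electronic energy at B3LYP-D3(BJ)/def2-SVP in the gas phase.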